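In `NC(=O)[C:9](/[CH:1]=[CH:7]/CCCC[CH:3]=[CH2:6])=[CH2:2]>>NC(=O)[C:9]1=[CH:1][C@@H:7]2CCCC[C@H:3]2[CH2:6][CH2:2]1`, the primary amide group sits on C9, and C9 is bonded to two reacting carbons: C2, a methylene end, and C1, which carries one hydrogen and is double-bonded to C7. Four methylene groups run from C7 to C3, and C3 is double-bonded to C6, the second methylene end. As drawn, from left to right, this step is an intramolecular Diels-Alder reaction. Two bonds form, C7-C3 and C2-C6. C1-C9 rises to a double bond. C7-C1 drops to a single bond, C9-C2 drops to a single bond and C3-C6 drops to a single bond. The product has two fused six-membered rings: one holds C9, C1, C7, C3, C6 and C2, with the amide group on C9; the other holds C7, C3 and the four methylene groups of the chain. At the saddle point the ring fusion is trans.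

How high is the barrier of this step, and what is its reaction energy? How far do these numbers differ from one level of theory to the next? The saddle point and the minima on both sides were optimised at B3LYP-D3(BJ)/def2-SVP; each other level named here is a single point on those geometries. The level is B3LYP-D3(BJ)/def2-SVP in the gas phase and the energies are given in electronic energy, unless something else is named; a barrier is counted from the reactant at its lowest located minimum. The calculation gives a 16.2 kcal/mol barrier in electronic energy above the reactant at its lowest located minimum at B3LYP-D3(BJ)/def2-SVP in the gas phase. The step also has a reaction energy in electronic energy between the separate, relaxed molecules of the two sides at B3LYP-D3(BJ)/def2-SVP in the gas phase that comes to -45.4 kcal/mol.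

One comparison keeps the functional and the basis set and leaves out the dispersion term: B3LYP/def2-SVP. The single point there yields a 23.3 kcal/mol barrier in electronic energy above the reactant at its lowest located minimum at B3LYP/def2-SVP//B3LYP-D3(BJ)/def2-SVP in the gas phase. It also returns a reaction energy in electronic energy between the separate, relaxed molecules of the two sides at B3LYP/def2-SVP//B3LYP-D3(BJ)/def2-SVP in the gas phase that comes to -39.9 kcal/mol. What does the dispersion term do to the barrier? At B3LYP-D3(BJ)/def2-SVP, in electronic energy, the D3(BJ) dispersion term lowers the barrier, counted from the reactant at its lowest located minimum, by 7.1 kcal/mol.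

The basis set comes next, with B3LYP-D3(BJ)/def2-TZVP on the same structures. That single point yields a 19.4 kcal/mol barrier in electronic energy above the reactant at its lowest located minimum at B3LYP-D3(BJ)/def2-TZVP//B3LYP-D3(BJ)/def2-SVP in the gas phase. It also returns a reaction energy in electronic energy between the separate, relaxed molecules of the two sides at B3LYP-D3(BJ)/def2-TZVP//B3LYP-D3(BJ)/def2-SVP in the gas phase that comes to -38.1 kcal/mol. Against the level of the geometry, in electronic energy in the gas phase, the change from B3LYP-D3(BJ)/def2-SVP to B3LYP-D3(BJ)/def2-TZVP//B3LYP-D3(BJ)/def2-SVP raises the barrier, counted from the reactant at its lowest located minimum, by 3.2 kcal/mol.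

Three further levels remain, and each differs from the level of the geometry in both functional and basis set. The next is M06-2X/6-31G(d). Its single point yields an 18.7 kcal/mol barrier in electronic energy above the reactant at its lowest located minimum at M06-2X/6-31G(d)//B3LYP-D3(BJ)/def2-SVP in the gas phase. The step there has a reaction energy in electronic energy between the separate, relaxed molecules of the two sides at M06-2X/6-31G(d)//B3LYP-D3(BJ)/def2-SVP in the gas phase that comes to -50.8 kcal/mol. As for the shift, in electronic energy in the gas phase, the change from B3LYP-D3(BJ)/def2-SVP to M06-2X/6-31G(d)//B3LYP-D3(BJ)/def2-SVP raises the barrier, counted from the reactant at its lowest located minimum, by 2.5 kcal/mol.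

Then comes PBE0-D3(BJ)/def2-TZVP. This single point yields a 16.8 kcal/mol barrier in electronic energy above the reactant at its lowest located minimum at PBE0-D3(BJ)/def2-TZVP//B3LYP-D3(BJ)/def2-SVP in the gas phase. The step there has a reaction energy in electronic energy between the separate, relaxed molecules of the two sides at PBE0-D3(BJ)/def2-TZVP//B3LYP-D3(BJ)/def2-SVP in the gas phase that comes to -50.1 kcal/mol. As for the shift, in electronic energy in the gas phase, the change from B3LYP-D3(BJ)/def2-SVP to PBE0-D3(BJ)/def2-TZVP//B3LYP-D3(BJ)/def2-SVP moves the barrier, counted from the reactant at its lowest located minimum, by 0.6 kcal/mol, which counts as about the same.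

The remaining level is ωB97X-D/def2-TZVP. Its single point yields a 22.7 kcal/mol barrier in electronic energy above the reactant at its lowest located minimum at ωB97X-D/def2-TZVP//B3LYP-D3(BJ)/def2-SVP in the gas phase. The step there has a reaction energy in electronic energy between the separate, relaxed molecules of the two sides at ωB97X-D/def2-TZVP//B3LYP-D3(BJ)/def2-SVP in the gas phase that comes to -46.8 kcal/mol. As for the shift, in electronic energy in the gas phase, the change from B3LYP-D3(BJ)/def2-SVP to ωB97X-D/def2-TZVP//B3LYP-D3(BJ)/def2-SVP raises the barrier, counted from the reactant at its lowest located minimum, by 6.5 kcal/mol.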